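Start where the forecaster started. It saw the two structures, the bonds that change, the level and the medium, and it saw no number of the calculation. You get the same view now: `C[C:1](=[O:7])/[CH:4]=[C:2](/c1ccccc1)[CH3:6]>>C/[C:1]([OH:7])=[CH:4]/[C:2](c1ccccc1)=[CH2:6]`.

What can you read off that drawing? C1 carries a methyl group and the carbonyl oxygen O7. C4 carries one hydrogen and links C1 to C2, and C2 carries the phenyl group and the methyl carbon C6. H6 starts on C6 and ends on O7: H6-C6 breaks and H6-O7 forms. What happens to the rest of the chain? C1-O7 drops to a single bond, C2-C4 drops to a single bond, C4-C1 rises to a double bond and C6-C2 rises to a double bond.

The step drawn here, read from left to right, is a [1,5] sigmatropic shift of hydrogen from a methyl group, cis to the carbonyl group, to the oxygen of an enone or enal, giving a dienol.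

What would somebody with only this drawing make of the step? The forecaster reasoned that a carbon-hydrogen bond at a methyl group must be broken, and mistook that group for an unactivated one, though C6 is allylic. It thought the atoms handing over the hydrogen would be constrained at the transition state. It judged that the phenyl group on C2 would help by conjugating with the new methylene end. The forecaster assumed that the dienol would be less stable than the conjugated ketone, so the step should be uphill. That should place the transition state late, on the product side. At that point the forecaster expected H6-C6 to be substantially stretched and H6-O7 to be close to formed. The forecaster concluded that the barrier would have to pay for the broken bond, the constrained atoms and the uphill balance.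

Now you can open the calculation. In what follows, the level is ωB97M-V/def2-TZVP//B3LYP-D3(BJ)/def2-SVP in the gas phase and the energies are given in electronic energy, unless something else is named; a barrier is counted from the reactant at its lowest located minimum.

How high is the climb? The calculation gives a barrier of 28.6 kcal/mol in electronic energy above the reactant at its lowest located minimum at ωB97M-V/def2-TZVP//B3LYP-D3(BJ)/def2-SVP in the gas phase. The blind forecast of 41.0 kcal/mol for the barrier in electronic energy above the reactant at its lowest located minimum at ωB97M-V/def2-TZVP//B3LYP-D3(BJ)/def2-SVP in the gas phase lies 12.4 kcal/mol over the calculated value. The step as a whole carries a 9.0 kcal/mol reaction energy in electronic energy between the separate, relaxed molecules of the two sides at ωB97M-V/def2-TZVP//B3LYP-D3(BJ)/def2-SVP in the gas phase.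

What does the saddle point look like? The optimised structure has a single imaginary frequency of 1773i cm-1. Which motion is that? Of the stretching of the two forming and breaking bonds in the imaginary mode, H6-O7 makes up 53%.

Take the carbon side of the hydrogen. The path opens with H6-C6 measuring 1.09 Å at the reactant end of the path, and the saddle point has H6-C6 measuring 1.39 Å at the transition state. The forecast of 1.40 Å for H6-C6 is 0.01 Å longer than the calculated value and counts as a hit.

Now look at the oxygen side, where the saddle point has H6-O7 measuring 1.24 Å. The forecast of 1.22 Å for H6-O7 is 0.02 Å shorter than the calculated value and counts as a hit. The path closes with H6-O7 measuring 0.97 Å at the product end of the path.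

To follow the electrons you need one more convention: the charges are IAO charges and the bond orders are of Wiberg's kind, in the IAO basis, at B3LYP-D3(BJ)/def2-SVP. For the travelling hydrogen, the path has a charge of 0.17 e on H6 at the reactant end of the path and then a charge of 0.27 e on H6 at the transition state. The carbon it leaves shows a charge of -0.41 e on C6 at the reactant end of the path and then a charge of -0.46 e on C6 at the transition state. The oxygen it reaches shows a charge of -0.42 e on O7 at the reactant end of the path and then a charge of -0.43 e on O7 at the transition state.

How far have the bonds come? The saddle point shows H6-O7 with a bond order of 0.42 and H6-C6 with a bond order of 0.43. At the oxygen end of the chain you find C1-O7 with a bond order of 1.41 and C4-C1 with a bond order of 1.37. At the phenyl end you find C2-C4 with a bond order of 1.35 and C6-C2 with a bond order of 1.34. H6-O7 has covered 51% of the way to its product bond order, and H6-C6 has covered 55% of the way to its product bond order. The two forming and breaking bonds have made 53% of their change in bond order on average, with a synchronicity of 0.96 at the transition state. At the transition state, H6-C6 and H6-O7 are about equally far along. Along the path the bonds change in one stage.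

And the look of the transition state? The blind forecast that the transition state would be late does not hold: the transition state is central.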